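The forecaster thought first of how the two molecules below should meet. Drawn with labels, the reaction is `C1CCCCN1CN1c2c(/C(C1=O)=N/NC(=S)NC[CH:3]=[CH2:4])cc(cc2)F.c1([C:2]#[N+:7][O-:5])ccc(cc1)F>>C1CCCCN1CN1C(=O)/C(c2c1ccc(F)c2)=N\NC(NC[C@@H:3]1[O:5][N:7]=[C:2](c2ccc(cc2)F)[CH2:4]1)=S`. As drawn, the step is a cycloaddition of a nitrile oxide to a terminal alkene.

In the drawing, C3 and C4 are the alkene carbons, and C4 is the terminal one. C3 is bonded to a methylene group on a thiourea nitrogen. C2, N7 and O5 make up the nitrile oxide, and the fluorophenyl ring is bonded to C2. In the product, C4-C2 and C3-O5 are new bonds, and they close a ring of C2, C3, C4, N7 and O5.

The forecaster reasoned that both new bonds should appear in one step, with no intermediate. The forecaster thought that much of the barrier should be the cost of bending the dipole and of distorting the alkene. It judged the alkene to be a simple monoalkyl-substituted one. The forecaster assumed that the thiourea nitrogen should exert only a weak inductive effect through its methylene group. It thought that the isatin hydrazone and the piperidinomethyl group should matter mainly through dispersion contact with the approaching aryl ring. The forecaster judged that the para-fluorine should have little electronic effect on the dipole. The forecaster reasoned from the electronic barriers of small nitrile oxides with simple alkenes. Conjugation of the aryl group with the dipole should raise the barrier slightly, while alkyl substitution on the alkene and attractive dispersion should lower it. The forecaster argued that an electronic barrier should carry no entropy penalty. For the geometry, the forecaster reasoned that C4-C2 should be the more advanced bond because C4 would be the open end with the better orbital overlap. The forecaster expected the bond from O5 to the substituted C3 to be the less advanced one.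

The source of both geometries and energies is a neural network potential named OrbMol v2. The potential approximates ωB97M-V with def2-TZVPD. Energies and geometries both include a correction from a small network taught on like steps at the potential's target DFT level. The measure is gas-phase electronic energy, from the separate molecules.

For this step the computation finds a 3.3 kcal/mol barrier. The blind forecast of 12.0 kcal/mol for the barrier lay 8.7 kcal/mol too high. The two sides of the reaction differ by a -60.5 kcal/mol reaction energy, between the separated, relaxed molecules of both sides. The product ring has C4-C2 of length 1.50 Å at the end of the path and a C3-O5 distance of 1.45 Å at the product end. A single initial conformer stands behind the barrier.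

GFN2-xTB supplied charges and Wiberg bond orders. Inside the reacting alkene and nitrile oxide, the saddle point has a C4-C3 bond order of 1.69 at the saddle, a C2-N7 bond order of 2.07 and an N7-O5 bond order of 1.36. Between the two molecules, the same structure has a C4-C2 bond order of 0.27 and a C3-O5 bond order of 0.18.

Distances come next. The carbon-carbon contact in the computed structure has a C4-C2 distance of 2.15 Å in the transition structure. The guess of 2.25 Å for C4-C2 came out 0.10 Å too long. Across the carbon-oxygen contact, the computed geometry has C3-O5 measuring 2.33 Å in the transition structure. The forecast of 2.40 Å for C3-O5 lay 0.07 Å too long. A hydrogen bond that is not drawn joins a hydrogen on nitrogen of the substrate to O5 at the start and at the saddle point.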